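A: The drawn structures come first: `c1ccccc1/[CH:7]=[CH:5]/C(n1c(=O)c(=O)[nH]c2ccccc12)=O.[cH:3]1[cH:1][cH:2]o[cH:9]1>>c1cccc2[nH]c(=O)c(n(C(=O)[C@H:5]3[C@H:2]4[CH:1]=[CH:3][C@H:9](O4)[C@@H:7]3c3ccccc3)c21)=O`.

B: Read them for me.

A: In the substrate, a double bond joins C5 and C7. C5 carries a carbonyl group bonded to a ring nitrogen, and C7 carries a phenyl ring. In the furan, C2 and C9 flank the oxygen, and C1 and C3 lie between them. Two bonds form, C7-C9 and C5-C2. C5-C7 falls to a single bond, as do C9-C3 and C1-C2, and C3-C1 becomes a double bond. The product has the oxygen as a bridge between C9 and C2.

The drawing shows a Diels-Alder reaction.

B: What did the forecast make of these drawings?

A: The forecaster had the drawings, the changing bonds, the method and what was asked, and no number. The forecaster reasoned that the dione ring kept the nitrogen lone pair from the carbonyl group. It reasoned that this carbonyl should withdraw electrons more strongly than an ester or an ordinary amide. The forecaster expected the largest acceptor coefficient of the alkene at C7. The forecaster expected C7-C9 to be clearly shorter than C5-C2 at the transition state.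

B: Would the phenyl group on C7 interfere?

A: The forecaster thought it might moderate that gap, but it judged that the carbonyl group should prevail.

B: And the height of the barrier?

A: The forecaster reasoned that the furan was a poor diene and that the substituted alkene should be less reactive than a simple acrylic one. It expected both to raise the barrier and the strong activation to lower it.

B: Now the calculation. How high is the climb?

A: Behind the geometries and energies stands OrbMol v2 (a neural network potential). The potential was built to copy ωB97M-V with def2-TZVPD. Energies and geometries both carry a correction from a small network trained on related steps at the potential's target DFT level. Values are gas-phase electronic energy, measured from the separate molecules. This step carries an activation barrier of 19.4 kcal/mol. The blind guess of 16.0 kcal/mol for the barrier lies 3.4 kcal/mol under the calculated value. The path was followed from a single starting conformer.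

B: What is the balance between the two sides?

A: The computed balance is a -10.2 kcal/mol reaction energy between the separate, relaxed molecules of both sides.

B: Which distances should we use as a reference for the new bonds?

A: The product has C7-C9 at 1.56 Å at the end of the path and C5-C2 at 1.56 Å in the path's last minimum.

B: And the saddle point?

A: The computed structure shows C7-C9 at 2.00 Å at the saddle. The guess of 2.05 Å for C7-C9 is 0.05 Å longer than the calculated value.

B: What do the bond orders say about that structure?

A: GFN2-xTB supplied charges and Wiberg bond orders. The two new bonds show a bond order of 0.43 for C7-C9 at the saddle point and a bond order of 0.28 for C5-C2. The alkene of the substrate has a bond order of 1.35 for C5-C7. Within the furan ring, the calculation yields a bond order of 1.28 for C9-C3, a bond order of 1.55 for C3-C1 and a bond order of 1.33 for C1-C2.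

B: What is the distance across the other new bond?

A: The same structure has C5-C2 of length 2.23 Å at the saddle point. The forecast of 2.50 Å for C5-C2 is 0.27 Å longer than the calculated value. The carbonyl group on the alkene lies under the diene (endo), and the other approach is not told here.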